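Made and broken in `C[C:7](=[CH2:6])[C:9](F)=[CH2:4].C1CC1[CH:3]=[O:1]>>C[C:7]1=[C:9](F)[CH2:4][C@@H:3](C2CC2)[O:1][CH2:6]1`: C4-C3 forms and C6-O1 forms, while C3-O1 drops to a single bond. As drawn, from left to right, this step is a hetero-Diels-Alder reaction of a diene with a heterodienophile. The diene `[CH2:6]=[C:7](C)[C:9](=[CH2:4])F` is a chain of four carbons, C4, C9, C7 and C6, with a double bond at each end and a methylene group at each terminus, C4 and C6. C9 carries the fluorine and C7 carries the methyl group. The heterodienophile `[O:1]=[CH:3]C1CC1` is an aldehyde: its carbonyl carbon C3 bears one hydrogen and a cyclopropyl group, and O1 is the carbonyl oxygen. Inside the diene, C4-C9 drops to a single bond, C7-C6 drops to a single bond, and C9-C7 rises to a double bond. The transition state is exo, with cyclopropyl as the reference group, and its reacting atoms form a ring of six atoms. The product `C[C:7]1=[C:9](F)[CH2:4][C@@H:3](C2CC2)[O:1][CH2:6]1` has a new six-membered ring holding one oxygen: C3 is now a ring carbon bearing the cyclopropyl group and one hydrogen, C4 and C6 are ring methylene groups, and O1 is the ring ether oxygen. In this class two molecules meet at the saddle point; its barriers here are measured from the separated molecules, at B3LYP-D3(BJ)/def2-SVP, gas phase, on that level's own geometries and harmonic frequencies. Vibrations keep half a quantum each even at absolute zero: the zero-point energy; its change on the way to the saddle point goes into the barrier. For this step the calculation gives 24.4 kcal/mol in electronic energy and 25.6 kcal/mol with zero-point energy: its correction is +1.2 kcal/mol. Among 630 steps of this class the correction runs from +1.4 kcal/mol to +2.5 kcal/mol in four cases of five, with +2.0 kcal/mol as its median; the step told here lies under that range. With only the electronic barrier of a further step in hand: add 2.0 kcal/mol, keep 0.6 kcal/mol as margin; at least four of five counted steps lay inside. Here: 26.4 kcal/mol by the sum, 25.6 kcal/mol by the calculation: 0.8 kcal/mol apart, outside the margin.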